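The drawing comes to me as `C[C:5]#[N+:7][S-:8].C[C:4](C)=[CH:1]CC#N>>C[C:5]1=[N:7][S:8][C@H:1](CC#N)[C:4]1(C)C`. C4 carries two methyl groups. C1 carries one hydrogen and a cyanomethyl group. On the other partner, C5 carries a methyl group, N7 bears the formal plus charge, and S8 at the end bears the formal minus charge. Two bonds form: C5-C4 and S8-C1. C4-C1 drops to a single bond, and C5-N7 drops from a triple to a double bond. A five-membered ring closes. As drawn, from left to right, this step is a 1,3-dipolar cycloaddition of a nitrile sulfide to an alkene.

What should the climb cost? The forecaster reasoned that a reactive dipole should bend readily toward the saddle point. The forecaster argued that the two methyl groups on C4 should raise the barrier against a terminal alkene. What should the step release? The forecaster reasoned that two pi bonds would be traded for two sigma bonds. It reasoned that a high-energy dipole should give up energy on closing the ring, and that the weak sulfur-carbon sigma bond should temper this.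

Now I fix my convention. Energies are given in electronic energy at ωB97M-V/def2-TZVP//B3LYP-D3(BJ)/def2-SVP in the gas phase, unless something else is named, and a barrier is counted from the separated molecules. The calculation finds a 12.2 kcal/mol barrier in electronic energy above the separated molecules at ωB97M-V/def2-TZVP//B3LYP-D3(BJ)/def2-SVP in the gas phase. The blind forecast of 15.0 kcal/mol for the barrier in electronic energy above the separated molecules at ωB97M-V/def2-TZVP//B3LYP-D3(BJ)/def2-SVP in the gas phase lies 2.8 kcal/mol over the calculated value.

I go on to zero-point energy. Here I write down a 13.5 kcal/mol barrier in electronic energy with zero-point energy above the separated molecules at ωB97M-V/def2-TZVP//B3LYP-D3(BJ)/def2-SVP in the gas phase. The enthalpy of activation is the heat content of the saddle point minus that of the starting molecules, with zero-point energy, thermal energy and the pressure-volume term included. For enthalpy I have a 12.7 kcal/mol barrier in enthalpy above the separated molecules at ωB97M-V/def2-TZVP//B3LYP-D3(BJ)/def2-SVP in the gas phase. Free energy comes next, with a 26.2 kcal/mol barrier in free energy (harmonic, 1 atm) above the separated molecules at ωB97M-V/def2-TZVP//B3LYP-D3(BJ)/def2-SVP in the gas phase. With the low modes treated after Grimme, I record a 26.3 kcal/mol barrier in free energy (low modes after Grimme, 1 atm) above the separated molecules at ωB97M-V/def2-TZVP//B3LYP-D3(BJ)/def2-SVP in the gas phase. The standard state is my last switch, and it yields a 24.3 kcal/mol barrier in free energy (harmonic, 1 M) above the separated molecules at ωB97M-V/def2-TZVP//B3LYP-D3(BJ)/def2-SVP in the gas phase. The low-mode treatment under that same standard state yields a 24.4 kcal/mol barrier in free energy (low modes after Grimme, 1 M) above the separated molecules at ωB97M-V/def2-TZVP//B3LYP-D3(BJ)/def2-SVP in the gas phase.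

So far every count began at the separated molecules. The two partners can also meet in a complex, and that minimum is a zero of its own. Counted from there, I find a 17.6 kcal/mol barrier in electronic energy above the complex of the two partners at ωB97M-V/def2-TZVP//B3LYP-D3(BJ)/def2-SVP in the gas phase. In free energy that same zero carries a 23.1 kcal/mol barrier in free energy (harmonic, 1 atm) above the complex of the two partners at ωB97M-V/def2-TZVP//B3LYP-D3(BJ)/def2-SVP in the gas phase.

Where does the step lead? The path ends with a -43.9 kcal/mol reaction energy in electronic energy between the minima at the two ends of the path at ωB97M-V/def2-TZVP//B3LYP-D3(BJ)/def2-SVP in the gas phase. I also note a -34.5 kcal/mol reaction energy in electronic energy between the minima at the two ends of the path at B3LYP-D3(BJ)/def2-SVP in the gas phase. The two sides show a -49.2 kcal/mol reaction energy in electronic energy between the separate, relaxed molecules of the two sides at ωB97M-V/def2-TZVP//B3LYP-D3(BJ)/def2-SVP in the gas phase. The blind forecast of -41.0 kcal/mol for the reaction energy in electronic energy between the separate, relaxed molecules of the two sides at ωB97M-V/def2-TZVP//B3LYP-D3(BJ)/def2-SVP in the gas phase lies 8.2 kcal/mol over the calculated value.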